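The forecaster had before it the drawn reactant `C[NH:1][C:6](=O)[O:8][CH:7]=O`, the two products `C[NH:1][CH:7]=O` and `O=[C:6]=[O:8]`, and the bonds that change. It had no geometry, no energy and no bond order. What can be read from the drawings alone is this. The formyl carbon C7 hangs on O8, and O8 hangs on the carbamate carbon C6, which in turn carries N1. In the products C7 is joined to N1, and C6 keeps O8 as part of carbon dioxide. So N1-C7 forms, while C7-O8 breaks and C6-N1 breaks. The four reacting atoms N1, C6, O8 and C7 close a ring of four atoms at the transition state.

How high should the climb be? The forecaster reasoned that a four-centre arrangement aligns its orbitals poorly, and that this should make the climb costly. It reasoned further that the lone pair on nitrogen would have to twist away from the carbamate carbonyl group. In the forecaster's view that twist would cost energy while nothing had yet been won from bonding to C7. The forecaster thought that the release of carbon dioxide and the making of an amide would help the step along. The methyl group on nitrogen was expected to change nothing of weight.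

How long should the breaking bonds be at the saddle point? The forecaster pictured the formyl group as a small electrophilic unit, so that C7-O8 would be loosened yet still present there. The forecaster argued that C6-N1 should be the one stretched further of the two, since its breaking was thought to turn the carbamate into carbon dioxide.

Where on the path should the saddle point lie? The forecaster judged that bond making and bond breaking would be advanced to a like degree. It reasoned that the release of energy would pull the structure only a little toward the reactant side.

Now the optimised structures, beginning with the bond between the formyl carbon and its oxygen. The calculation starts from C7-O8 measuring 1.37 Å at the reactant end of the path and arrives at C7-O8 measuring 1.73 Å at the transition state. On this distance, the forecast of 1.75 Å for C7-O8 is 0.02 Å longer than the calculated value and counts as a hit.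

The new bond to nitrogen comes next. The saddle point has N1-C7 measuring 1.73 Å, and the amide ends with N1-C7 measuring 1.37 Å at the product end of the path.

Then the bond that ties nitrogen to the carbamate carbon. The optimised reactant shows C6-N1 measuring 1.35 Å at the reactant end of the path, and at the top of the path the structure has C6-N1 measuring 1.53 Å at the transition state. The forecast of 1.85 Å for C6-N1 is 0.32 Å longer than the calculated value. The guess that C6-N1 would be stretched further than C7-O8 does not hold.

How far has each bond come in terms of bonding? A word on terms is needed here: by bond order is meant the Wiberg bond order in the IAO basis, by charge the IAO charge, at B3LYP-D3(BJ)/def2-SVP. For the formyl transfer itself, C7-O8 has made 51% of its change in bond order at the transition state, and N1-C7 has made 47% of its change in bond order. For the bond to the carbamate carbon, C6-N1 has made 35% of its change in bond order. In direct comparison of the two breaking bonds, the bond order of C7-O8 at the transition state, 0.49, is smaller than that of C6-N1, 0.80. The remaining ring bond shows a bond order of 1.30 for C6-O8 at the transition state.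

How are the changes spread along the path? In the computed path, along the path C7-O8 and N1-C7 change together, and along the path the bonds change in one stage. The spread among the bonds is expressed by a synchronicity of 0.90 at the transition state.

What is the position of the saddle point between the two ends? Over all the bonds, on average the three forming and breaking bonds stand at 44% of their change in bond order at the transition state. As to the position, the blind forecast that the transition state would be central holds: this is a central transition state.

The energies remain. Their convention: energies are given in electronic energy at ωB97M-V/def2-TZVP//B3LYP-D3(BJ)/def2-SVP in the gas phase, unless something else is named, and a barrier is counted from the minimum at the reactant end of the path. From reactant to products the calculation finds a -10.6 kcal/mol reaction energy in electronic energy between the minima at the two ends of the path at ωB97M-V/def2-TZVP//B3LYP-D3(BJ)/def2-SVP in the gas phase. The ring of four atoms is reached over a 33.4 kcal/mol barrier in electronic energy above the minimum at the reactant end of the path at ωB97M-V/def2-TZVP//B3LYP-D3(BJ)/def2-SVP in the gas phase. For this height, the blind forecast of 32.0 kcal/mol for the barrier in electronic energy above the minimum at the reactant end of the path at ωB97M-V/def2-TZVP//B3LYP-D3(BJ)/def2-SVP in the gas phase lies 1.4 kcal/mol under the calculated value and counts as a hit.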